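The first reaction is `CON(C)[CH:2]=[O:9].O=[CH2:10]>>CON(C)[CH2:2][O:9][CH:10]=O`, and the second reaction is `C[C:8](C)=[CH2:11].O[C:3]#[N:1]>>C[C:8]1(C)[C:3](O)=[N:1][CH2:11]1`. Of the formamide meeting formaldehyde and the alkene meeting cyanic acid, which has the higher barrier in electronic energy, and how much lies between the two in free energy?

The first reaction starts from `CON(C)[CH:2]=[O:9]`, a formamide whose nitrogen bears a methoxy group and a methyl group. Its carbonyl carbon is C2, which carries a hydrogen of its own and is double-bonded to O9. Beside it stands formaldehyde, `O=[CH2:10]`, with C10 as its carbon; H10 is one of the hydrogens on C10, and the oxygen on C10 carries no label. Hydrogens sit in three places on the formamide: on the methoxy carbon, on the methyl carbon and on C2. Formaldehyde holds its hydrogens on C10. C2-H10 forms, so H10 moves from one carbon to the other. C10-O9 forms, which links the formaldehyde carbon to the carbonyl oxygen of the formamide. C10-H10 breaks. C2-O9 drops to a single bond. At the transition state of this reaction the reacting atoms form a ring of four atoms: C2, O9, C10 and H10. The product is `CON(C)[CH2:2][O:9][CH:10]=O`. C2 now stands as a methylene carbon between the nitrogen and O9, and O9 bridges C2 and C10. C10 keeps its double bond to the unlabelled oxygen and, with its remaining hydrogen, makes up a formyl group. The nitrogen keeps its methoxy and methyl groups. What is there at the end that was absent at the start is a formate ester group on a methylene carbon attached to that nitrogen.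

The second reaction starts from isobutene, `C[C:8](C)=[CH2:11]`. C8 bears two methyl groups and is double-bonded to C11, a methylene end. Opposite it stands cyanic acid, `O[C:3]#[N:1]`, in which C3 carries a hydroxyl group and a triple bond to N1. Hydrogens sit on the methyl carbons and on C11 of the alkene, and on the hydroxyl oxygen of the acid. C8-C3 forms, and C11-N1 forms. C8-C11 drops to a single bond, and C3-N1 drops from a triple to a double bond. At the transition state of this reaction the reacting atoms form a ring of four atoms: C8, C3, N1 and C11. The product is `C[C:8]1(C)[C:3](O)=[N:1][CH2:11]1`. Its ring has four members, C8, C3, N1 and C11 in that sequence. C8 keeps both methyl groups, C3 keeps the hydroxyl group, and a carbon-nitrogen double bond stands in the ring. Each hydrogen stays on the atom that held it at the start.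

The drawings share several features. In each reaction two new bonds form, and in each a double bond between reacting atoms ends as a single bond. The first reaction works on two carbonyl groups, the second on a carbon-carbon double bond and a carbon-nitrogen triple bond. The new bonds of the first reaction are one to hydrogen and one between carbon and oxygen; those of the second are one between carbons and one between carbon and nitrogen. The first reaction ends in an open chain, the second in a ring. Side by side, in the first reaction a hydrogen is among the atoms whose bonds form or break, in the second reaction none is; both start from two molecules and end as one; the two are paired because their electronic barriers lie within 5.0 kcal/mol, their heavy atoms within three, they share no molecule and are not of one class.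

Each barrier is counted from the separated molecules; all stand at ωB97M-V/def2-TZVP on geometries from B3LYP-D3(BJ)/def2-SVP in the gas phase. A frequency calculation at B3LYP-D3(BJ)/def2-SVP gives the zero-point and thermal terms; the temperature is 298.15 K.

The barrier of the first reaction, kind by kind, in kcal/mol: 52.2 (electronic energy), 52.6 (with zero-point energy), 51.3 (enthalpy), 64.1 (free energy, harmonic, 1 atm), 62.3 (free energy, low modes after Grimme, 1 M).

The barrier of the second reaction, kind by kind, in kcal/mol: 50.6 (electronic energy), 52.1 (with zero-point energy), 51.0 (enthalpy), 63.9 (free energy, harmonic, 1 atm), 62.0 (free energy, low modes after Grimme, 1 M).

From 1 atm to 1 M both free-energy barriers fall by 1.9 kcal/mol at 298.15 K (RT ln 24.46): in each reaction two molecules become one saddle point. The low modes' treatment after Grimme moves the first reaction's barrier by +0.1 and the second's by 0.0 kcal/mol in the last step, apart from the standard state.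

The first reaction's barrier is the higher by 1.6 kcal/mol in electronic energy; in free energy (low modes after Grimme, 1 M) no more than 1.0 kcal/mol lies between the two. Step by step, the first reaction's barrier less the second's changes by -1.1 with zero-point energy, by -0.2 on the way to enthalpy, by -0.1 on the way to free energy and by +0.1 kcal/mol in the last step: together -1.3 kcal/mol, from +1.6 kcal/mol in electronic energy to +0.3 kcal/mol in free energy (low modes after Grimme, 1 M); a plus raises the first reaction's barrier against the second's. No other step moves the gap as far as zero-point energy does; among pairs of this kind (a hydrogen at the changing bonds in one reaction alone; both from two molecules to one) chosen as this one is, computed alike, in which one step leads at all, it is that step in 57 of every 100. Zero-point energy shifts the first reaction's barrier by +0.4 and the second reaction's by +1.5 kcal/mol; the lower of the two steps is the first reaction's.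

C10-H10 breaks on the formaldehyde side of the drawing, at the carbon that ends in the formyl group. As drawn, the first reaction starts with nine bonds to hydrogen, the second with nine. Above 2,500 cm-1 the first reaction has nine modes in the two separate molecules and eight at the saddle point, the second nine and nine; in both the first count equals the number of bonds to hydrogen atoms; in the first reaction one bond to hydrogen breaks, C10-H10, and one such mode is missing at the saddle point; in the second reaction none breaks and none is missing. The modes above 2,500 cm-1 move the first reaction's barrier by -3.9 and the second's by +0.3 kcal/mol: the first reaction's part is the lower; all other modes together move the first's by +4.3 and the second's by +1.2 kcal/mol. In the first reaction all other modes together give back about what the modes above 2,500 cm-1 take. As in 67 of 100 pairs of this kind, the reaction with a hydrogen among the atoms whose bonds form or break has the lower zero-point step; this share is counted over all pairs of the kind, and asks only which zero-point step is the lower.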